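Groups first, straight from the drawing `COc1ccccc1[C@:6]1(C(F)(F)F)[CH2:4][C:8](=O)[O:2]1>>COc1ccccc1[C:6](C(F)(F)F)=[CH2:4].O=[C:8]=[O:2]`: C6 carries a trifluoromethyl group and a benzene ring, and that ring has a methoxy group ortho to the point of attachment. C6 is also the one stereocentre drawn. Next to it, C4 is a plain methylene with two hydrogens and no substituent. C8 is a carbonyl carbon, and O2 is the ring oxygen between C8 and C6. The reactant is a four-membered cyclic ester, a lactone whose ring holds three carbons and one oxygen.

The reaction takes this ring apart into two molecules. Two bonds break: C4-C8, which cuts the methylene from the carbonyl carbon, and C6-O2, which cuts the ring oxygen from the carbon bearing the two groups. C4-C6 rises to a double bond, and the new alkene has a terminal methylene at C4 and a C6 that is no longer a stereocentre. O2-C8 rises to a double bond, and C8, now holding O2 and its carbonyl oxygen by two double bonds, leaves as carbon dioxide.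

33 reactions that we have computed ourselves make up a card (a summary in numbers, counted over reactions of one class) of this reaction's class: each is, as drawn, a loss of carbon dioxide from a beta-lactone ([2+2] cycloreversion to an alkene); they all start from a 4,4-disubstituted, 3-substituted, 4-substituted or 3,3,4-trisubstituted beta-lactone. Electronic energies throughout, at ωB97M-V/def2-TZVP//B3LYP-D3(BJ)/def2-SVP in the gas phase; barriers are measured from the minimum at the reactant end of the path. From 34.9 kcal/mol to 47.1 kcal/mol run the middle eight tenths of the card's barriers; the median of all is 41.7 kcal/mol. Estimating each member by the median of all the others gives a mean absolute error of 3.9 kcal/mol, and 21% of the members come out within two kcal/mol. For this reaction, left out of the count, the card says 41.4 kcal/mol. The calculation on this reaction itself puts the barrier at 41.7 kcal/mol. Against the card's middle eight tenths this barrier lies inside the span. The estimate missed by 0.3 kcal/mol, too low; that is smaller than the card's mean error of 3.9 kcal/mol. At the saddle point, C4-C8: between 1.68 Å and 1.75 Å in eight of ten of the card's reactions, 1.73 Å by the card's estimate, 1.69 Å in the calculation; C6-O2: between 2.19 Å and 2.30 Å in eight of ten of the card's reactions, 2.22 Å by the card's estimate, 2.27 Å in the calculation.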